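Put yourself beside the forecaster, whose first thought came on seeing this: `c1c[c:1](C(=O)N(C(=S)OCCN2C(=O)c3c(C2=O)cccc3)c2ccc(Cl)cc2)[cH:4][c:6](c1Cl)[N+]([O-])=O.[CH3:5]>>c1c2c(ccc1)C(N(C2=O)CCOC(=S)N(C(=O)[C:1]1=CC=C(Cl)[C:6]([C@@H:4]1[CH3:5])[N+](=O)[O-])c1ccc(Cl)cc1)=O`. The drawing shows an attack of a small carbon radical on a carbon of a six-membered aromatic ring. The forecaster thought that the ring would give something up here and that a new carbon-carbon bond would repay it.

Read the ring for yourself: C4 carries a hydrogen and is bonded to both C1 and C6, C1 carries the carbonyl group, and C6 carries the nitro group. Where would the unpaired spin go? The forecaster reasoned that it would sit on C1, on C6 and on the ring carbon opposite C4, and that it would spread into both the nitro group and the carbonyl group. It reasoned that the methyl radical was mildly nucleophilic and that two electron-withdrawing groups would help the attack through polar effects. The chlorine should add a small further pull. What about the neighbours of C4? The forecaster judged that the two flanking substituents would cost little with so small a radical. It concluded that the barrier should be clearly lower than for plain benzene. And the shape of the transition state? The forecaster reasoned that it should be early because the step should be exothermic and activated, and that C4-C5 should be long there, slightly longer than over an unactivated ring.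

Now you can put all this against the calculation. For everything below, energies are gas-phase electronic energy, measured from the separate molecules. OrbMol v2 (a neural network potential) gave energies and geometries.

How high is the climb, then? The computation returns a barrier that comes to 2.5 kcal/mol. The blind forecast of 5.5 kcal/mol for the barrier came out 3.0 kcal/mol too high. For the step as a whole you get a -24.8 kcal/mol reaction energy between the separated, relaxed molecules of the two sides. The path began from one starting conformer.

Turn now to the geometry, and take the ring before the new bond. What do the two ring bonds at C4 look like in each picture? The reactant picture has a C6-C4 separation of 1.38 Å at the reactant end and C1-C4 at 1.39 Å at the path's start. Beside it, the saddle point has a C6-C4 distance of 1.40 Å at the saddle point and C1-C4 at 1.41 Å at the transition state. The third picture has C6-C4 at 1.50 Å at the path's end and C1-C4 at 1.50 Å in the path's last minimum, with a C4-C5 length of 1.55 Å at the product end of the path beside them.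

And the new bond in the middle picture? Here the computed structure shows a C4-C5 length of 2.25 Å at the saddle point. The guess of 2.32 Å for C4-C5 turned out 0.07 Å too long. The potential approximates ωB97M-V in def2-TZVPD. The energy of the separated reactants was raised by four tenths of a kcal/mol, a shift fitted to DFT on related steps.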